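What exactly changes between the two sides of this step, atom by atom?

Take it slowly, and start with the groups that the drawing places on the reacting atoms, in `CC(=O)[CH:8]=[N+:6]=[N-:5].CS(=O)(=O)/[N:7]=[CH:9]/C>>CC(=O)[C@@H:8]1[N:6]=[N:5][N:7](S(C)(=O)=O)[C@@H:9]1C`. As drawn, from left to right, this step is a 1,3-dipolar cycloaddition of a diazo compound to an imine.

On the left stand two molecules. In the diazo compound, C8 carries one hydrogen and an acetyl group, and it is double-bonded to N6, the middle nitrogen, which bears the formal positive charge. N6 is joined in turn to the terminal nitrogen N5, which bears the formal negative charge. In the imine, C9 carries one hydrogen and a methyl group and is double-bonded to N7, and N7 carries the methanesulfonyl group through sulfur.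

On the right stands one molecule, with a five-membered ring of three nitrogens and two carbons. Two bonds are new on this side: C8-C9 and N5-N7. C8-N6 drops to a single bond, and C9-N7 drops to a single bond. N6 and N5 are drawn double-bonded in the ring, and their formal charges are gone. N7 is now bonded to N5, C9 and sulfur. C8 and C9 are both drawn as stereocentres in the product.

The geometries come from B3LYP-D3(BJ)/def2-SVP and stay the same at both levels; by reaction energy is meant the difference between the separate, relaxed molecules of the two sides; the energies are electronic, in the gas phase. This step's reaction energy is -10.6 kcal/mol at M06-2X/def2-TZVP and -14.0 kcal/mol at ωB97M-V/def2-TZVP, a shift of -3.4 kcal/mol. Within the class, over 68 counted steps, the shift has a median of -3.7 kcal/mol, eight of ten from -4.2 kcal/mol to -2.9 kcal/mol; this step, one of those counted, lies inside that span. As to a further step of the class, the class's rule gives its reaction energy at ωB97M-V/def2-TZVP as the one at M06-2X/def2-TZVP less 3.7 kcal/mol, allowing 0.8 kcal/mol, that span's farthest reach from its median; such a margin covers the move from one level to the other and says nothing of the error left at the second. On this step: -10.6 kcal/mol less 3.7 kcal/mol gives -14.3 kcal/mol, where ωB97M-V/def2-TZVP gives -14.0 kcal/mol, 0.3 kcal/mol away, inside the margin.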